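I start with the drawing: `Cl[C:4](=[CH2:1])/[CH:7]=[CH:8]/COC/[CH:9]=[CH:2]/Cl>>Cl[C:4]1=[CH:7][C@@H:8]2COC[C@H:9]2[C@H:2](Cl)[CH2:1]1`. C4 carries a chlorine and is bonded to C1, a methylene end. C2 carries the other chlorine. C1, C4, C7 and C8 make up the diene. C9 and C2 make up the lone double bond on the far side of the tether. C8 and C9 each carry a methylene group, and one oxygen joins those two methylenes. C1-C2 forms. C8-C9 forms. C1-C4 drops to a single bond. C7-C8 and C2-C9 drop to single bonds too. C4-C7 rises to a double bond. The product has a six-membered ring fused to a five-membered ring that holds the oxygen.

As drawn, from left to right, this step is an intramolecular Diels-Alder reaction.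

Now the geometry. The saddle point and the minima on both sides are optimised at B3LYP-D3(BJ)/def2-SVP. Every other level is a single point on those geometries. The optimised saddle point has a trans ring fusion. What is open? How high is the barrier? What does each other level give for it? What becomes of the reaction energy?

I fix my convention: unless something else is named, barriers are counted from the reactant at its lowest located minimum and given in electronic energy, in the gas phase, at B3LYP-D3(BJ)/def2-SVP.

My starting value is a barrier of 26.4 kcal/mol in electronic energy above the reactant at its lowest located minimum at B3LYP-D3(BJ)/def2-SVP in the gas phase. I swap the basis set and get a barrier of 25.4 kcal/mol in electronic energy above the reactant at its lowest located minimum at B3LYP-D3(BJ)/6-31G(d)//B3LYP-D3(BJ)/def2-SVP in the gas phase. That same basis set also carries a barrier of 32.9 kcal/mol in electronic energy above the reactant at its lowest located minimum at B3LYP/6-31G(d)//B3LYP-D3(BJ)/def2-SVP in the gas phase. A third basis set brings a barrier of 28.3 kcal/mol in electronic energy above the reactant at its lowest located minimum at B3LYP-D3(BJ)/def2-TZVP//B3LYP-D3(BJ)/def2-SVP in the gas phase. Two other functionals remain on that basis set. The first gives a barrier of 31.0 kcal/mol in electronic energy above the reactant at its lowest located minimum at M06-2X/def2-TZVP//B3LYP-D3(BJ)/def2-SVP in the gas phase. The second gives a barrier of 32.3 kcal/mol in electronic energy above the reactant at its lowest located minimum at ωB97X-D/def2-TZVP//B3LYP-D3(BJ)/def2-SVP in the gas phase.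

Now the reaction energy, level by level, in the same order. I begin with a -35.2 kcal/mol reaction energy in electronic energy between the reactant and the product, each at its lowest located minimum at B3LYP-D3(BJ)/def2-SVP in the gas phase. The swapped basis set gives a -36.4 kcal/mol reaction energy in electronic energy between the reactant and the product, each at its lowest located minimum at B3LYP-D3(BJ)/6-31G(d)//B3LYP-D3(BJ)/def2-SVP in the gas phase. Its partner on that basis set gives a -30.8 kcal/mol reaction energy in electronic energy between the reactant and the product, each at its lowest located minimum at B3LYP/6-31G(d)//B3LYP-D3(BJ)/def2-SVP in the gas phase. The third basis set gives a -29.9 kcal/mol reaction energy in electronic energy between the reactant and the product, each at its lowest located minimum at B3LYP-D3(BJ)/def2-TZVP//B3LYP-D3(BJ)/def2-SVP in the gas phase. One other functional gives a -35.3 kcal/mol reaction energy in electronic energy between the reactant and the product, each at its lowest located minimum at M06-2X/def2-TZVP//B3LYP-D3(BJ)/def2-SVP in the gas phase. The remaining one gives a -37.8 kcal/mol reaction energy in electronic energy between the reactant and the product, each at its lowest located minimum at ωB97X-D/def2-TZVP//B3LYP-D3(BJ)/def2-SVP in the gas phase.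

How far does each barrier stand from the value at the geometry's own level? I take the swapped basis set once more: set against B3LYP-D3(BJ)/def2-SVP, B3LYP-D3(BJ)/6-31G(d)//B3LYP-D3(BJ)/def2-SVP moves the barrier, counted from the reactant at its lowest located minimum, by 1.0 kcal/mol: the two values count as about the same; both barriers are in electronic energy in the gas phase. Then its partner: set against B3LYP-D3(BJ)/def2-SVP, B3LYP/6-31G(d)//B3LYP-D3(BJ)/def2-SVP raises the barrier, counted from the reactant at its lowest located minimum, by 6.5 kcal/mol; both barriers are in electronic energy in the gas phase. The third basis set is next: set against B3LYP-D3(BJ)/def2-SVP, B3LYP-D3(BJ)/def2-TZVP//B3LYP-D3(BJ)/def2-SVP raises the barrier, counted from the reactant at its lowest located minimum, by 1.9 kcal/mol; both barriers are in electronic energy in the gas phase. I keep the two other functionals apart. For the first, set against B3LYP-D3(BJ)/def2-SVP, M06-2X/def2-TZVP//B3LYP-D3(BJ)/def2-SVP raises the barrier, counted from the reactant at its lowest located minimum, by 4.6 kcal/mol; both barriers are in electronic energy in the gas phase. For the second, set against B3LYP-D3(BJ)/def2-SVP, ωB97X-D/def2-TZVP//B3LYP-D3(BJ)/def2-SVP raises the barrier, counted from the reactant at its lowest located minimum, by 5.9 kcal/mol; both barriers are in electronic energy in the gas phase.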